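`C=C[C:2]#[N+:4][O-:7].CN(c1ccccc1)[C:1]#[N:9]>>C=C[c:2]1[n:4][o:7][c:1](N(C)c2ccccc2)[n:9]1`

`C[C:2]#[N+:4][O-:7].CN(c1ccccc1)[C:1]#[N:9]>>CN(c1ccccc1)[c:1]1[o:7][n:4][c:2](C)[n:9]1`

Each of the two reactions drawn here, read from left to right, is a 1,3-dipolar cycloaddition of a nitrile oxide to a cyano group.

The single change between the two structures is the group on C2: a vinyl group in the vinyl member, a methyl group in the methyl member. All other atoms of the two reactions are drawn alike. In both members, C2 is the carbon of the nitrile oxide, triply bonded to N4, and N4 is bonded to O7. N4 carries a formal positive charge and O7 a formal negative charge. The partner molecule is the same in both members. Its cyano group consists of C1 triply bonded to N9, and C1 is attached to a nitrogen that also bears a methyl group and a phenyl group.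

Two bonds form in each member: C2-N9 joins the carbon end of the nitrile oxide to the cyano nitrogen, and O7-C1 joins its oxygen end to the cyano carbon. No bond is drawn as breaking. C2-N4 and N9-C1, triple bonds in the reactants, are ring bonds in the product. The varied group is thus attached directly to a reacting atom, one end of the new bond C2-N9. Each product is a five-membered ring running C2, N4, O7, C1, N9 and back to C2, with three heteroatoms. It carries the varied group on C2 and the nitrogen with its methyl and phenyl groups on C1.

The two barriers have one kind of zero: the separated molecules; both media are asked on one set of geometries, optimised in the gas phase; every barrier below is an electronic energy at B3LYP-D3(BJ)/def2-SVP; no lower barrier is named where the two lie within 1.0 kcal/mol.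

The barriers in the gas phase are 7.4 kcal/mol for the vinyl member and 8.6 kcal/mol for the methyl member, a gap of 1.2 kcal/mol with the vinyl member as the lower.

In a conductor-like polarizable continuum model of toluene the barrier is 10.2 kcal/mol for the vinyl member and 11.5 kcal/mol for the methyl member, a gap of 1.3 kcal/mol with the vinyl member as the lower.

The vinyl member's barrier moves by +2.8 kcal/mol from the gas phase to the conductor-like model of toluene, the methyl member's by +2.9 kcal/mol; taken as the methyl member's barrier less the vinyl member's, the gap is +1.2 kcal/mol in the gas phase and +1.3 kcal/mol in the conductor-like model of toluene, a move of 0.1 kcal/mol.

Among 60 counted pairs that 45 reactions of the class form, the sizes of the moves have these medians: 2.1 kcal/mol for a barrier, 0.1 kcal/mol for a gap; for eight of ten gaps the move is 0.4 kcal/mol or less; where the gap is called in the gas phase, in 44 pairs, the order holds in the conductor-like model of toluene in 42, turns in none and is too close to call in 2; this pair is among those counted.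

Where a further pair of the class comes in, take the gap in the gas phase as the estimate of the gap in the conductor-like model of toluene, usually to within 0.4 kcal/mol; the barriers themselves move at least twice as far: 2.1 kcal/mol in the median against 0.1 kcal/mol; these numbers are on the change of medium alone, not on how true the continuum model is.

With 0.1 kcal/mol, the move of this pair's gap lies within the 0.4 kcal/mol that eight of ten keep; the order of the two holds, with the vinyl member the lower in the gas phase as in the conductor-like model of toluene.

How often such an estimate holds was counted on some computed cases of the class; for further cases it may hold less often.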